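What the forecaster could see was the drawn step, with the bonds that change marked; what it could not see was any number from the calculation. The step as drawn is `C[S@@:8]([CH2:9][CH3:1])=[N:7]S(=O)(=O)c1cccc(F)c1>>[CH2:1]=[CH2:9].C[S:8][NH:7]S(=O)(=O)c1cccc(F)c1`.

Reading the left side first, the sulfur S8 carries a methyl group, an ethyl chain through C9 and C1, and a double bond to N7. N7 in turn carries a sulfonyl group, and that group bears an aryl ring with a fluorine in the meta position. H1 stands on C1, the end carbon of the ethyl chain. H1-C1 and C9-S8 break, H1-N7 forms, C1-C9 rises to a double bond, and S8-N7 drops to a single bond. The right side holds two molecules: the alkene made of C1 and C9, and the fragment in which S8 keeps its methyl group and its link to N7, with the former H1 now on N7. The methyl group and the aryl ring keep their bonds on both sides of the arrow.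

The step drawn here, read from left to right, is a syn elimination of a sulfilimine over five centres, the nitrogen taking the beta hydrogen, giving an alkene and a sulfenamide.

How high should the barrier be? The forecaster reasoned that the sulfonyl group would pull electron density off N7 and leave a weaker internal base. It argued that the sulfur-nitrogen double bond should be weaker and more polarized than a sulfur-oxygen bond. It thought that the sulfur-carbon bond to a simple primary carbon should be no especially strong bond. The forecaster judged that the ethyl chain would offer no activation at the carbon bearing H1. It expected the elimination to draw on the gain in entropy and on the new carbon-carbon double bond. The forecaster inferred a single figure for the barrier from these points.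

What should the transition state look like? The forecaster pictured one concerted event in a cyclic arrangement of S8, C9, C1, H1 and N7. It expected N7 to reach over to H1 while the bond from S8 to C9 lengthened. It expected the hydrogen transfer to be under way but incomplete at the top of the climb. It guessed one length for H1-C1 and one for H1-N7 from that picture. Bond breaking and bond making should be roughly balanced, and the forecaster concluded that the transition state would be central.

How high is the barrier in the calculation? Unless something else is named, an energy here is a free energy (harmonic, 1 atm) at ωB97M-V/def2-TZVP on geometries from B3LYP-D3(BJ)/def2-SVP in the gas phase, and a barrier is counted from the minimum at the reactant end of the path. With the saddle point and the minima on both sides kept as optimised at B3LYP-D3(BJ)/def2-SVP, the barrier in free energy (harmonic, 1 atm) above the minimum at the reactant end of the path in the gas phase comes to 18.4 kcal/mol at B3LYP-D3(BJ)/def2-SVP, 22.0 kcal/mol at B3LYP/6-31G(d), 26.2 kcal/mol at M06-2X/6-31G(d), 29.8 kcal/mol at ωB97X-D/def2-TZVP and 30.5 kcal/mol at ωB97M-V/def2-TZVP. The blind forecast of 29.0 kcal/mol for the barrier in free energy (harmonic, 1 atm) above the minimum at the reactant end of the path at ωB97M-V/def2-TZVP//B3LYP-D3(BJ)/def2-SVP in the gas phase lies 1.5 kcal/mol under the calculated value and counts as a hit.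

Where do the two ends of the path stand against each other? The calculation arrives at a reaction energy of -4.1 kcal/mol in free energy (harmonic, 1 atm) between the minima at the two ends of the path at ωB97M-V/def2-TZVP//B3LYP-D3(BJ)/def2-SVP in the gas phase.

Which atoms move in the mode that crosses the saddle point? The transition state is a saddle point with a single imaginary frequency of 751i cm-1. Of the stretching of the three forming and breaking bonds in the imaginary mode, H1-N7 makes up 57%. Of the stretching of the three forming and breaking bonds in the imaginary mode, H1-C1 makes up 41%. Of the stretching of the three forming and breaking bonds in the imaginary mode, C9-S8 makes up 2%.

What are the lengths of the changing bonds? The reactant end has H1-C1 measuring 1.10 Å at the reactant end of the path, and the optimised transition state has H1-C1 measuring 1.28 Å at the transition state. The forecast of 1.35 Å for H1-C1 is 0.07 Å longer than the calculated value and counts as a hit. On the nitrogen side, the product end has H1-N7 measuring 1.03 Å at the product end of the path, and the transition state has H1-N7 measuring 1.43 Å at the transition state. The forecast of 1.30 Å for H1-N7 is 0.13 Å shorter than the calculated value. The bond to sulfur shows C9-S8 measuring 1.83 Å at the reactant end of the path and then C9-S8 measuring 2.41 Å at the transition state. The four atoms H1, C1, C9 and S8 make an angle H1-C1-C9-S8 of 5° at the transition state.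

What do the bonds look like electronically at that point? By bond order is meant the Wiberg bond order in the IAO basis, by charge the IAO charge, at B3LYP-D3(BJ)/def2-SVP. The structure has H1-N7 with a bond order of 0.35 at the transition state, H1-C1 with a bond order of 0.54 and C9-S8 with a bond order of 0.45. Between the two carbons stands C1-C9 with a bond order of 1.37. The bond order of H1-C1 at the transition state, 0.54, is larger than that of C9-S8, 0.45.

How does the change run along the path, and how much of it has happened at the transition state? Along the path the bonds change in one stage. Along the path H1-C1 and H1-N7 change together. H1-N7 stands at 40% of its change in bond order at the transition state. H1-C1 stands at 44% of its change in bond order. C9-S8 stands at 53% of its change in bond order. On average the three forming and breaking bonds stand at 45% of their change in bond order. The blind forecast that the transition state would be central holds: the transition state is central.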